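I begin with what the forecaster could see: the drawn structures, the bonds that change, the level and the medium. It could see no number of the calculation. I take the same drawing: `C[Si:6](C)(C)[C@@H:3]1[CH:4]=[CH:9][CH:8]=[C:1]1c1ccoc1>>C[Si:6](C)(C)[C@H:4]1[CH:3]=[C:1](c2ccoc2)[CH:8]=[CH:9]1`

I read the left side. The ring has five members. Going round it, I meet C3, C4, C9, C8 and C1. C3 is the saturated ring carbon and carries the trimethylsilyl group. C4-C9 and C8-C1 are the two double bonds. The furyl group sits on C1.

Now the right side. The silicon group stands on C4. Si6-C3 breaks. Si6-C4 forms. C3-C1 rises to a double bond. C9-C8 rises to a double bond. C4-C9 drops to a single bond. C8-C1 drops to a single bond. The furyl group stays on C1.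

As drawn, from left to right, this step is a [1,5]-sigmatropic shift of a silyl group around a cyclopentadiene ring.

Next I retell the forecast. The forecaster reasoned that silicon would bond to carbon through long, soft bonds. It reasoned that silicon would be an excellent migrating group. The forecaster argued that silicon would need to move only a short way between two directly bonded carbons. It pictured a nearly symmetric arrangement with silicon bridging C3 and C4. The forecaster expected one shared length for Si6-C3 and Si6-C4. The forecaster thought the furyl group would give similar stabilization on both sides. It expected that balance to keep the transition state central. The forecaster inferred the height of the barrier from this ease of migration.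

Now I turn to the calculation, and I start with distances. Silicon starts out with Si6-C3 measuring 1.94 Å at the reactant end of the path. The optimised saddle point has Si6-C3 measuring 2.20 Å at the transition state. The forecast of 2.25 Å for Si6-C3 was 0.05 Å too long, which counts as a hit.

I look at the incoming contact. The saddle point also has Si6-C4 measuring 2.20 Å. The forecast of 2.25 Å for Si6-C4 was 0.05 Å too long, which counts as a hit. The migration ends with Si6-C4 measuring 1.94 Å at the product end of the path.

The motion across the saddle comes next. The transition state carries a single imaginary frequency of 288i cm-1. Of the stretching of the two forming and breaking bonds in the imaginary mode, Si6-C3 makes up 48%. I split that mode the other way too. Of the stretching of the two forming and breaking bonds in the imaginary mode, Si6-C4 makes up 52%.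

I need a measure for the bonds. By bond order is meant the Wiberg bond order in the IAO basis, by charge the IAO charge, at B3LYP-D3(BJ)/def2-SVP. How far has each silicon bond come? The transition state has a bond order of 0.37 for Si6-C3 at the transition state beside a bond order of 0.39 for Si6-C4. Si6-C3 has covered 52% of the way to its product bond order. Si6-C4 has covered 49% of the way to its product bond order. On average the two forming and breaking bonds stand at 51% of their change in bond order. The blind forecast that the transition state would be central holds: the saddle point is central. Si6-C3 and Si6-C4 are about equally far along at the transition state. Along the path Si6-C3 and Si6-C4 change together. Along the path the bonds change in one stage.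

Now the ring. The transition state shows a bond order of 1.31 for C3-C1 at the transition state and a bond order of 1.47 for C9-C8. Beside them stand a bond order of 1.33 for C4-C9 and a bond order of 1.37 for C8-C1.

I check the charges, atom by atom. Silicon carries a charge of 1.12 e on Si6 at the reactant end of the path beside a charge of 1.14 e on Si6 at the transition state. C3 has a charge of -0.36 e on C3 at the reactant end of the path beside a charge of -0.25 e on C3 at the transition state. C4 has a charge of -0.16 e on C4 at the reactant end of the path beside a charge of -0.24 e on C4 at the transition state.

Energy is the last question. The level is ωB97M-V/def2-TZVP//B3LYP-D3(BJ)/def2-SVP in the gas phase and the energies are given in electronic energy, unless something else is named; a barrier is counted from the reactant at its lowest located minimum. The two sides differ by a reaction energy of 0.6 kcal/mol in electronic energy between the separate, relaxed molecules of the two sides at ωB97M-V/def2-TZVP//B3LYP-D3(BJ)/def2-SVP in the gas phase. The climb comes out as a 13.9 kcal/mol barrier in electronic energy above the reactant at its lowest located minimum at ωB97M-V/def2-TZVP//B3LYP-D3(BJ)/def2-SVP in the gas phase. The blind forecast of 15.0 kcal/mol for the barrier in electronic energy above the reactant at its lowest located minimum at ωB97M-V/def2-TZVP//B3LYP-D3(BJ)/def2-SVP in the gas phase was 1.1 kcal/mol too high, which counts as a hit.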